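`C[Si](C)(C)C[C:4]1=[CH:7][CH2:8][N:2]=[N:5][C@H:3]1C>>C[Si](C)(C)C/[C:4](=[CH:3]/C)[CH:7]=[CH2:8].[N:5]#[N:2]`

`C[Si](C)(C)O[C:4]1=[CH:7][CH2:8][N:2]=[N:5][C@H:3]1C>>C[Si](C)(C)O/[C:4](=[CH:3]/C)[CH:7]=[CH2:8].[N:5]#[N:2]`

The pair shown is made of two reactions of a single class: each time, from left to right as drawn, a retro-Diels-Alder loss of dinitrogen from a 3,6-dihydropyridazine to a diene.

One change separates the two structures: the atom linking the trimethylsilyl unit to C4 is a methylene carbon in the (trimethylsilyl)methyl member and an oxygen in the trimethylsiloxy member. Left-hand side of each reaction: one molecule, a six-membered ring with two neighbouring nitrogens in it. Right-hand side: two molecules, an open-chain diene and dinitrogen. Going round the ring, the atoms are C3, C4, C7, C8, N2, N5, with a methyl group on C3. Bonds, told once for both members: C3-N5 breaks and C8-N2 breaks. The right-hand side has no bond between atoms that were unbonded on the left. Among atoms already bonded, C3-C4 rises to a double bond, C7-C8 rises to a double bond and N2-N5 rises to a triple bond, while C4-C7 drops to a single bond. On the left-hand side the changed group sits on C4, a ring atom double-bonded to C7 and next to C3, the carbon of the breaking bond C3-N5. On the right-hand side it sits on C4 of the diene, an inner carbon, double-bonded to C3 and singly bonded to C7.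

What is compared throughout is the electronic reaction energy at B3LYP-D3(BJ)/def2-SVP; the same structures, those optimised in the gas phase, are used in both media; lower means more negative or less positive, and a lower member is named only where the two differ by more than 1.0 kcal/mol; both reaction energies are defined alike: the difference between the separate, relaxed molecules of the two sides, with the left-hand side subtracted.

The reaction energies in the gas phase are -29.3 kcal/mol (the (trimethylsilyl)methyl member) and -30.2 kcal/mol (the trimethylsiloxy member); the two differ by 0.9 kcal/mol: too close to call.

The (trimethylsilyl)methyl member has a reaction energy of -25.9 kcal/mol in a conductor-like polarizable continuum model of acetonitrile, the trimethylsiloxy member one of -27.2 kcal/mol, so that the trimethylsiloxy member lies 1.3 kcal/mol lower.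

The difference, the trimethylsiloxy member's reaction energy less the (trimethylsilyl)methyl member's, is itself a reaction energy: that of a formal exchange, the trimethylsiloxy member's reaction run forwards and the (trimethylsilyl)methyl member's run backwards.

Between the gas phase and the conductor-like model of acetonitrile the shifts in reaction energy are +3.4 kcal/mol for the (trimethylsilyl)methyl member, +3.0 kcal/mol for the trimethylsiloxy member; the difference reads -0.9 kcal/mol in the gas phase and -1.3 kcal/mol in the conductor-like model of acetonitrile and so changes by 0.4 kcal/mol.

For this class the count runs over 315 pairs, which draw on 253 reactions: 0.4 kcal/mol is the median size of a difference's change, 3.2 kcal/mol that of a reaction energy's shift; in eight pairs out of ten the change is 0.8 kcal/mol or less; of 240 pairs with a lower member in the gas phase, that member is still the lower in the conductor-like model of acetonitrile in 221, the other one in 1, and the call is too close in 18; this pair is one of the pairs counted for the class.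

If a further pair from the class is to be judged, carry the difference in the gas phase over unchanged; eight times out of ten the difference in the conductor-like model of acetonitrile lies within 0.8 kcal/mol of that; the lower member stays the lower in 221 of 240 pairs that can be ranked; one reaction energy alone shifts by 3.2 kcal/mol in the median, at least double the 0.4 kcal/mol of a difference; agreement between the two settings is counted; the accuracy of the continuum model is a separate matter.

The rule, applied to this pair, misses by 0.4 kcal/mol, within the 0.8 kcal/mol allowed; in the gas phase no lower member can be named, while in the conductor-like model of acetonitrile the trimethylsiloxy member lies lower.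

How often such an estimate holds was counted on some computed cases of the class; for further cases it may hold less often.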